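Question: for the cycloaddition `C=CC[N+:2](=[CH2:9])[O-:6].C/[CH:4]=[CH:5]/C=O>>C=CC[N:2]1[CH2:9][C@@H:4](C)[C@H:5](C=O)[O:6]1`, how does the computed barrier differ among the levels applied to one set of optimised geometries?

Answer. Two bonds have to be made. C9-C4 forms between the methylene carbon of `C=CC[N+:2](=[CH2:9])[O-:6]` and the methyl-bearing alkene carbon of `C/[CH:4]=[CH:5]/C=O`. O6-C5 forms between the oxide oxygen and the alkene carbon that carries the aldehyde group. As drawn, C9-N2 drops to a single bond and C4-C5 drops to a single bond. No bond is broken outright. The allyl group on N2, the methyl group on C4 and the aldehyde group on C5 are carried unchanged into `C=CCN1C[C@@H](C)[C@H](C=O)O1`, whose drawn ring holds one nitrogen, one oxygen and three carbons. At the saddle point the reacting atoms form a ring of five atoms, and its shape is exo, with the aldehyde carbonyl group s-cis to the reacting C4-C5 double bond.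

The saddle point and the minima on both sides were optimised at B3LYP-D3(BJ)/def2-SVP in the gas phase; every other level is a single point on those structures. What is open is this: what does each of the other levels do to the barrier, in which direction and by how much? And how high is the barrier at each of them?

Before any energy, the convention: energies are given in electronic energy at B3LYP-D3(BJ)/def2-SVP in the gas phase, unless something else is named, and a barrier is counted from the separated molecules.

The shifts come next, taken one level at a time. With the basis set kept, set against B3LYP-D3(BJ)/def2-SVP, PBE0-D3(BJ)/def2-SVP//B3LYP-D3(BJ)/def2-SVP lowers the barrier, counted from the separated molecules, by 2.0 kcal/mol, both in electronic energy in the gas phase. With the triple-zeta basis set, set against B3LYP-D3(BJ)/def2-SVP, PBE0-D3(BJ)/def2-TZVP//B3LYP-D3(BJ)/def2-SVP raises the barrier, counted from the separated molecules, by 3.5 kcal/mol, both in electronic energy in the gas phase. For the remaining level, set against B3LYP-D3(BJ)/def2-SVP, ωB97X-D/6-311+G(d,p)//B3LYP-D3(BJ)/def2-SVP raises the barrier, counted from the separated molecules, by 5.5 kcal/mol, both in electronic energy in the gas phase.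

Now the barriers themselves, in the same order of levels. The geometry's own level yields a 3.6 kcal/mol barrier in electronic energy above the separated molecules at B3LYP-D3(BJ)/def2-SVP in the gas phase. The single point that keeps the basis set comes out as a 1.6 kcal/mol barrier in electronic energy above the separated molecules at PBE0-D3(BJ)/def2-SVP//B3LYP-D3(BJ)/def2-SVP in the gas phase. The triple-zeta single point has a 7.0 kcal/mol barrier in electronic energy above the separated molecules at PBE0-D3(BJ)/def2-TZVP//B3LYP-D3(BJ)/def2-SVP in the gas phase. The remaining single point returns a 9.1 kcal/mol barrier in electronic energy above the separated molecules at ωB97X-D/6-311+G(d,p)//B3LYP-D3(BJ)/def2-SVP in the gas phase.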